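`CC[C:6]#[N+:9][O-:3].COC(=O)[C:8]#[C:2]C(F)(F)F`

Notes to self on this saddle point. Two bonds have to form: C6-C8 and O3-C2. Nothing breaks outright as drawn. C6-N9 and C8-C2 are triple bonds in the reactants and become bonds of a ring in the product, while N9 and O3 stay joined.

As drawn, from left to right, this step is a 1,3-dipolar cycloaddition of a nitrile oxide to an alkyne.

The nitrile oxide is `CC[C:6]#[N+:9][O-:3]`: C6 carries the ethyl group, N9 the formal plus charge and O3 the formal minus charge. The alkyne is `COC(=O)[C:8]#[C:2]C(F)(F)F`, with the ester group on C8 and the trifluoromethyl group on C2. So the two ends of the first molecule, C6 and O3, reach for the two alkyne carbons, and the product `CC[c:6]1[n:9][o:3][c:2](C(F)(F)F)[c:8]1C(=O)OC` has a five-membered ring containing C6, N9, O3, C2 and C8. At the saddle point, the reacting atoms form a ring of five atoms.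

The geometries come from B3LYP-D3(BJ)/def2-SVP in gas phase: the saddle point and the minima on both sides were optimised there, and every other level below is a single point on those structures. Open questions: how high is the barrier at the geometry's own level, what does the whole step release, and how far do those numbers differ from level to level?

For the energies, what follows is electronic energy at B3LYP-D3(BJ)/def2-SVP in the gas phase wherever nothing else is named, with each barrier counted from the separated molecules. The calculation has a barrier in electronic energy above the separated molecules at B3LYP-D3(BJ)/def2-SVP in the gas phase that comes to 4.4 kcal/mol. For the whole step, it has a reaction energy in electronic energy between the separate, relaxed molecules of the two sides at B3LYP-D3(BJ)/def2-SVP in the gas phase that comes to -88.1 kcal/mol.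

Start with the basis set. The next level differs from the geometry's own in its basis set alone. The saddle point here has a barrier in electronic energy above the separated molecules at B3LYP-D3(BJ)/6-31G(d)//B3LYP-D3(BJ)/def2-SVP in the gas phase that comes to 3.2 kcal/mol. The whole step comes with a reaction energy in electronic energy between the separate, relaxed molecules of the two sides at B3LYP-D3(BJ)/6-31G(d)//B3LYP-D3(BJ)/def2-SVP in the gas phase that comes to -91.2 kcal/mol. In electronic energy in the gas phase, the change from B3LYP-D3(BJ)/def2-SVP to B3LYP-D3(BJ)/6-31G(d)//B3LYP-D3(BJ)/def2-SVP lowers the barrier, counted from the separated molecules, by 1.2 kcal/mol.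

Now the functional. The next level keeps the basis set of the geometry's own and swaps the functional. The climb to the saddle point is a barrier in electronic energy above the separated molecules at PBE0-D3(BJ)/def2-SVP//B3LYP-D3(BJ)/def2-SVP in the gas phase that comes to 4.4 kcal/mol. For the whole step, the calculation has a reaction energy in electronic energy between the separate, relaxed molecules of the two sides at PBE0-D3(BJ)/def2-SVP//B3LYP-D3(BJ)/def2-SVP in the gas phase that comes to -95.6 kcal/mol. In electronic energy in the gas phase, the change from B3LYP-D3(BJ)/def2-SVP to PBE0-D3(BJ)/def2-SVP//B3LYP-D3(BJ)/def2-SVP moves the barrier, counted from the separated molecules, by 0.0 kcal/mol, which counts as about the same.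

Last one: this level differs from the geometry's own in both functional and basis set. The saddle point here has a barrier in electronic energy above the separated molecules at M06-2X/6-311+G(d,p)//B3LYP-D3(BJ)/def2-SVP in the gas phase that comes to 8.7 kcal/mol. The whole step comes with a reaction energy in electronic energy between the separate, relaxed molecules of the two sides at M06-2X/6-311+G(d,p)//B3LYP-D3(BJ)/def2-SVP in the gas phase that comes to -88.5 kcal/mol. In electronic energy in the gas phase, the change from B3LYP-D3(BJ)/def2-SVP to M06-2X/6-311+G(d,p)//B3LYP-D3(BJ)/def2-SVP raises the barrier, counted from the separated molecules, by 4.3 kcal/mol.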